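I start with what is drawn, group by group. In `FC(F)(F)[C:5]#[N+:8][S-:9]` the carbon C5 carries the trifluoromethyl group and is joined to N8 by a triple bond. N8 carries S9. So C5, N8 and S9 stand in a row, with a formal plus on N8 and a formal minus on S9. In `N#CC/[N:6]=[CH:1]/c1ccccc1` the carbon C1 carries a phenyl ring and one hydrogen, and it is double-bonded to N6. N6 carries a methylene group, and that methylene carries a cyano group. Here is the step as drawn: `FC(F)(F)[C:5]#[N+:8][S-:9].N#CC/[N:6]=[CH:1]/c1ccccc1>>N#CC[N:6]1[S:9][N:8]=[C:5](C(F)(F)F)[C@H:1]1c1ccccc1`.

As drawn, from left to right, this step is a 1,3-dipolar cycloaddition of a nitrile sulfide to an imine. This way round is computed here as a rival to the other one; whether partners of these two kinds take it in an experiment is not said here.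

Now I read off the bonds. Two bonds form: C5-C1 and S9-N6. I walk round the new ring to check this: from N6 to S9, from S9 to N8, from N8 to C5, from C5 to C1, and from C1 back to N6. That closes it. The product ring has five members. C1-N6 drops to a single bond. C5-N8 is drawn triple on the left and double on the right. The trifluoromethyl group stays on C5, the phenyl ring stays on C1, and the methylene stays on N6. The cyano group is untouched in the drawing. That settles the structures.

I move on to the path, and I fix my terms for it. The charges are IAO charges and the bond orders are of Wiberg's kind, in the IAO basis. What follows is electronic energy at B3LYP-D3(BJ)/def2-SVP in the gas phase wherever nothing else is named, with each barrier counted from the complex of the two partners.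

I take C5-C1 and S9-N6 as my two gauges and read them on the way up. In the calculation, at 26% of the stretch of the path in which the bonds change the electronic energy at B3LYP-D3(BJ)/def2-SVP in the gas phase is 10.6 kcal/mol above the complex of the two partners, with C5-C1 at 2.33 Å (bond order 0.15), S9-N6 at 2.68 Å (0.13).

Where does the transition state lie? The transition state comes at 45% of the stretch of the path in which the bonds change.

How far have the bond changes come there? Judged by how far the bond changes have come at the transition state, 36% on average (under 40% early, over 60% late), the transition state is early; the per cent of the stretch says where it lies on the way, which is another measure.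

How high is that saddle point? The climb comes out as a 13.6 kcal/mol barrier in electronic energy above the complex of the two partners at B3LYP-D3(BJ)/def2-SVP in the gas phase. Beside it stands a 15.4 kcal/mol barrier in electronic energy above the complex of the two partners at ωB97M-V/def2-TZVP//B3LYP-D3(BJ)/def2-SVP in the gas phase. The path runs in one stage.

I go on to the other side of the saddle point and read C5-C1 and S9-N6 again. At 97% of the stretch of the path in which the bonds change the electronic energy at B3LYP-D3(BJ)/def2-SVP in the gas phase is 13.8 kcal/mol below the complex of the two partners, with C5-C1 at 1.58 Å (bond order 0.92), S9-N6 at 1.99 Å (0.83).

The point at 97% of that stretch is not the path's end: its energy stands 8.3 kcal/mol above the minimum at the product end of the path. For the step as a whole the calculation finds a -22.1 kcal/mol reaction energy in electronic energy between the minima at the two ends of the path at B3LYP-D3(BJ)/def2-SVP in the gas phase. With the geometries unchanged, a better level, ωB97M-V/def2-TZVP, gives this step a reaction energy of -35.0 kcal/mol.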